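`C[C:1]#[N+:2][N-:7]/[C:5](C)=[N:8]/c1cccnc1`

One new bond has to be made in this step, C1-N8, and the drawing calls for no bond to be broken outright. Here is the step as drawn: `C[C:1]#[N+:2][N-:7]/[C:5](C)=[N:8]/c1cccnc1>>C[c:1]1[n:2][n:7][c:5](C)[n:8]1-c1cccnc1`. The step drawn here, read from left to right, is a ring closure of an N-imidoyl nitrile imine to a 4H-1,2,4-triazole.

Take the left side atom by atom. C1 carries a methyl group and is triple-bonded to N2. N2 bears the formal positive charge and N7 the formal negative charge. N7 is singly bonded to C5, and C5 carries the second methyl group and a double bond to N8. N8 holds the pyridine ring. That makes an open chain of five atoms, with C1 at one end and N8 at the other, so joining these two closes a ring.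

The product has a five-membered ring with three nitrogen atoms. Going round it, the atoms are C1, N2, N7, C5 and N8, with the pyridine ring still on N8 and neither formal charge left. The two methyl groups and the pyridine ring carry through unchanged as drawn. The other ring bonds have to be redrawn as well. N7-C5 rises to a double bond. C5-N8 drops to a single bond. C1-N2 is drawn triple on the left, and double in the usual way of writing the ring.

That is what the drawing tells me. What I want from the calculation is the height of the barrier and the place of the transition state on the way. For the numbers, unless something else is named, an energy here is an electronic energy at B3LYP-D3(BJ)/def2-SVP in the gas phase, and a barrier is counted from the minimum at the reactant end of the path. By bond order is meant the Wiberg bond order in the IAO basis.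

The bond to watch is C1-N8. At 1% of the stretch of the path in which the bonds change the electronic energy at B3LYP-D3(BJ)/def2-SVP in the gas phase is 4.8 kcal/mol above the minimum at the reactant end of the path, with C1-N8 at 2.60 Å (bond order 0.11). The path has a single stage.

Where does the transition state lie? The transition state lies at 14% of the stretch of the path in which the bonds change.

How high is the barrier on this path? The climb comes out as a barrier of 5.2 kcal/mol in electronic energy above the minimum at the reactant end of the path at B3LYP-D3(BJ)/def2-SVP in the gas phase. Beside it stands a barrier of 4.1 kcal/mol in electronic energy above the minimum at the reactant end of the path at ωB97M-V/def2-TZVP//B3LYP-D3(BJ)/def2-SVP in the gas phase.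

How far has the bond change come at the transition state? Judged by how far the bond change has come at the transition state, 11% (under 40% early, over 60% late), the transition state is early; the per cent of the stretch says where it lies on the way, which is another measure.

Where is C1-N8 at the midpoint of its change? C1-N8 is half changed at 55% of the stretch of the path in which the bonds change.

Now look at C1-N8 once more. At 74% of the stretch of the path in which the bonds change the electronic energy at B3LYP-D3(BJ)/def2-SVP in the gas phase is 15.2 kcal/mol below the minimum at the reactant end of the path, with C1-N8 at 1.75 Å (bond order 0.85). The point at 74% of that stretch is not the path's end: its energy stands 34.8 kcal/mol above the minimum at the product end of the path. The calculation gives a reaction energy in electronic energy between the minima at the two ends of the path at B3LYP-D3(BJ)/def2-SVP in the gas phase that comes to -50.0 kcal/mol. This step's reaction energy is better taken from ωB97M-V/def2-TZVP, which on the same geometries gives -57.5 kcal/mol.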